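In `CC(C)(C)OC(=O)[CH:2]=[N+:7]=[N-:1].Cl[C:9]#[CH:8]>>CC(C)(C)OC(=O)[C@H:2]1[N:7]=[N:1][CH:8]=[C:9]1Cl` no bond has to be broken outright, and the bonds to be made are C2-C9 and N1-C8. As drawn, from left to right, this step is a 1,3-dipolar cycloaddition of a diazo compound to an alkyne.

Which molecule brings which atoms? The diazo compound `CC(C)(C)OC(=O)[CH:2]=[N+:7]=[N-:1]` brings the chain C2, N7, N1. C2 carries one hydrogen and the tert-butyl ester group, attached through the ester's carbonyl carbon. N7, the middle atom of the chain, has a formal positive charge, and N1, the terminal atom, has a formal negative charge. The alkyne `[CH:8]#[C:9]Cl` brings C8 and C9, joined by a triple bond. C9 carries the chlorine and C8 carries one hydrogen.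

Which atom meets which? C2 bonds to C9, the carbon with the chlorine. N1 bonds to C8, the carbon with the hydrogen. The carbon with the ester group and the carbon with the chlorine thus become neighbours.

What becomes of the bonds already present? C2-N7 drops to a single bond, from the double bond drawn on the left. C9-C8 drops to a double bond, from the triple bond drawn on the left.

What is new in the product? `CC(C)(C)OC(=O)[C@H:2]1[N:7]=[N:1][CH:8]=[C:9]1Cl` holds a five-membered ring, closed by the two new bonds. Both formal charges are gone from the drawing. C2 is now a saturated ring carbon with its hydrogen and its ester group, drawn with a defined configuration. The ring holds one carbon-carbon double bond, with the chlorine on C9, and one nitrogen-nitrogen double bond.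

Both barriers count from the separated molecules, at B3LYP-D3(BJ)/def2-SVP in the gas phase, with geometries and harmonic frequencies of that level; in this class two molecules meet at the saddle point. Zero-point energy is what a molecule's vibrations keep at absolute zero; a barrier takes in its change from starting point to saddle point. The barrier goes from 15.2 kcal/mol in electronic energy to 15.8 kcal/mol with zero-point energy: by +0.6 kcal/mol. Over 227 counted reactions of the class: a median of +0.8 kcal/mol, +0.5 kcal/mol to +1.2 kcal/mol for four in five. A margin of 0.4 kcal/mol around the electronic barrier plus 0.8 kcal/mol took in at least four in five of these reactions: keep it for a further reaction. This reaction's own sum, 16.0 kcal/mol, misses the computed 15.8 kcal/mol by 0.2 kcal/mol: inside the margin.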